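`C[Si:5](C)(C)[C@@H:1]1[CH:6]=[CH:3][CH:4]=[C:7]1F>>C[Si:5](C)(C)[C@:7]1(F)[CH:1]=[CH:6][CH:3]=[CH:4]1`

`C[Si:5](C)(C)[C@H:1]1[CH:6]=[CH:3][CH:4]=[C:7]1[N+](=O)[O-]>>C[Si:5](C)(C)[C@@:7]1([N+](=O)[O-])[CH:1]=[CH:6][CH:3]=[CH:4]1`

As drawn, from left to right, either reaction is a [1,5]-sigmatropic shift of a silyl group around a cyclopentadiene ring.

The fluoro member and the nitro member share one skeleton: a five-membered carbon ring with a trimethylsilyl group on its one saturated ring carbon. In each reactant this carbon is C1, which bears one hydrogen and Si5 and has C6 and C7 as its ring neighbours. The two ring double bonds lie between C3 and C6 and between C4 and C7. In both reactions the Si5-C7 bond forms and the Si5-C1 bond breaks. In the same step, C1-C6 rises to a double bond and C4-C3 rises to a double bond, and C3-C6 drops to a single bond and C7-C4 drops to a single bond. The three methyl groups on Si5 and the hydrogen on C1 stay in place. The one group that is changed stands on C7: a fluorine atom in the fluoro member, and a nitro group, attached through its nitrogen, in the nitro member. This group therefore sits directly on the atom that takes up the new bond to silicon, and that atom is the ring neighbour of the carbon that gives up its bond to silicon. Each product is again a cyclopentadiene ring, now with C7 as its saturated carbon, which bears both the trimethylsilyl group and the fluorine atom or the nitro group.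

The two barriers have one kind of zero: the reactant at its lowest located minimum; the geometries come from the gas phase for both media; two barriers that lie 1.0 kcal/mol or less apart count as too close to call; electronic energy and the level B3LYP-D3(BJ)/def2-SVP hold for every barrier here.

In the gas phase the calculation gives 20.2 kcal/mol for the fluoro member and 15.8 kcal/mol for the nitro member; between the two lies a gap of 4.4 kcal/mol, the nitro member being the lower.

The fluoro member comes to a barrier of 19.9 kcal/mol in a conductor-like polarizable continuum model of acetonitrile, the nitro member to one of 16.3 kcal/mol; the gap is 3.6 kcal/mol, and the lower barrier is the nitro member's.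

The change from the gas phase to the conductor-like model of acetonitrile moves the fluoro member's barrier by -0.3 kcal/mol and the nitro member's by +0.5 kcal/mol; the gap between the two, counted as the nitro member's barrier less the fluoro member's, changes from -4.4 kcal/mol to -3.6 kcal/mol, by 0.8 kcal/mol.

Taking the counted pairs of the class together, 132 pairs of 107 reactions, a barrier's move has a median size of 0.1 kcal/mol, a gap's move one of 0.2 kcal/mol, and eight of ten gaps move by no more than 0.5 kcal/mol; 98 of the pairs have a gap that is called in the gas phase: in the conductor-like model of acetonitrile the order is kept in 95 of these, turned round in none and too close to call in 3; this pair is one of those counted.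

Should a further pair of this class come up, the gap in the gas phase stands for the gap in the conductor-like model of acetonitrile, give or take 0.5 kcal/mol in eight cases of ten; the barriers themselves move no further in this class: 0.1 kcal/mol in the median against 0.2 kcal/mol; what is counted is how the change of medium carries through a pair, not the error of the continuum model.

For this pair the gap's move is 0.8 kcal/mol: beyond the 0.5 kcal/mol of eight in ten; the order of the two holds, with the nitro member the lower in the gas phase as in the conductor-like model of acetonitrile.

How often such an estimate holds was counted on some computed cases of the class; for further cases it may hold less often.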